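Which groups sit on the reacting atoms as drawn? The step is `c1cc([C:8](CCC/[CH:5]=[CH:4]/[CH:2]=[CH2:3])=[CH2:9])co1>>c1cc([C@@:8]23CCC[C@H:5]2[CH:4]=[CH:2][CH2:3][CH2:9]3)co1`, and C8 carries a furan ring, attached through a ring carbon, and a chain of three methylene groups that ends at C5.

As drawn, from left to right, this step is an intramolecular Diels-Alder reaction.

What is the molecule on the left? Its one ring is the furan. C5, C4, C2 and C3 make up a diene, with C3 as its methylene end and a hydrogen on C5. C8 and C9 share the other double bond of the open part, with C9 as a methylene end and no hydrogen on C8. The chain links the diene and this double bond within one molecule.

What is the molecule on the right? It has two new rings beside the furan. The six-membered ring holds one double bond, and the five-membered ring holds the three methylene groups of the chain. The two rings share the bond between C5 and C8.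

Which bonds are new, and which are gone? Two bonds form: C3-C9 joins the two methylene ends, and C5-C8 closes the five-membered ring. No bond breaks.

What becomes of the double bonds? C3-C2 drops to a single bond, C4-C5 drops to a single bond, and C9-C8 drops to a single bond. C2-C4 rises to a double bond.

What do C5 and C8 carry on the right? C5 keeps its hydrogen, and C8 is a quaternary carbon bearing the furan ring.

Both reaction energies are taken between the reactant and the product, each at its lowest located minimum, the reactant side's energy being taken off the product side's; throughout this class one molecule becomes another; energies, geometries and harmonic frequencies alike come from B3LYP-D3(BJ)/def2-SVP, gas phase; free energies are for ideal gases at 298.15 K, each species at 1 atm. The correction of this step is +7.8 kcal/mol: its reaction energy is -25.8 kcal/mol in electronic energy and -18.0 kcal/mol in free energy. Zero-point energy and thermal enthalpy give +2.0 kcal/mol of the correction, the entropy term +5.8 kcal/mol. Taking every class together, over 14,077 computed steps in which one molecule becomes another, none larger than 26 non-hydrogen atoms, the corrections centre on a median of 0.0 kcal/mol, with four in five between -1.7 kcal/mol and +2.8 kcal/mol; for a step whose class is not counted, that gives: the electronic reaction energy as it stands, margin 2.8 kcal/mol. Counting this class alone, 360 steps give a median correction of +7.5 kcal/mol, four in five between +6.3 kcal/mol and +9.1 kcal/mol; the step told here stands inside that range. The class's rule gives a further step's reaction energy in free energy as its electronic reaction energy plus 7.5 kcal/mol, give or take 1.6 kcal/mol (how far that range reaches from its median); both margins are on the correction between the two kinds of energy, neither on the level's own error. This step by the coarser rule: -25.8 kcal/mol unchanged, against -18.0 kcal/mol from the calculation, a gap of 7.8 kcal/mol, outside that rule's margin of 2.8 kcal/mol. The class's rule yields -25.8 kcal/mol plus 7.5 kcal/mol, that is -18.3 kcal/mol, and leaves 0.3 kcal/mol to the computed -18.0 kcal/mol: inside the class's margin of 1.6 kcal/mol; of the two the class's rule lands nearer.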